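Which groups sit on or next to the reacting atoms? In `COC(=O)[N:1]=[N+:8]=[N-:6].CCC(=O)/[CH:3]=[CH:4]\C>>CCC(=O)[C@H:3]1[N:1](C(=O)OC)[N:8]=[N:6][C@H:4]1C`, N1 carries the methoxycarbonyl group, C3 carries a propanoyl group and C4 carries a methyl group. The step drawn here, read from left to right, is a 1,3-dipolar cycloaddition of an azide to an alkene. N1-C3 and N6-C4 are the two new bonds, and C3-C4 and N1-N8 each drop to a single bond. The drawn product holds a ring of five atoms: C3, N1, N8, N6 and C4.

What should such a pair of partners cost? The forecaster reasoned that the ester group on N1 would leave N6 the more nucleophilic end of the azide (a mistake, as the nucleophilic end is the substituted nitrogen, N1), and that the ketone on C3 would make C4 the more electrophilic alkene carbon. It argued that the s-cis arrangement should keep the ketone conjugated with the double bond and bring the barrier down. It judged that the methyl group on C4 and the propanoyl group on C3 would stand on the same side and hinder the approach of the azide. The forecaster thought that this azide and this alkene would also be a less than ideal electronic pairing. For the reaction energy, the forecaster reasoned that trading two pi bonds for two sigma bonds would release energy, and that lost conjugation in the ketone and lost delocalization in the azide would pay some of it back. It expected eclipsing in the substituted ring to cost energy as well, and it expected relief from the cis arrangement of the alkene to return some.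

Before any number, what exactly is being quoted? Unless the sentence names something else, read every energy as electronic energy at ωB97M-V/def2-TZVP on geometries from B3LYP-D3(BJ)/def2-SVP in the gas phase and every barrier as measured from the separated molecules.

How high is the saddle point? The calculation gives a barrier of 19.9 kcal/mol in electronic energy above the separated molecules at ωB97M-V/def2-TZVP//B3LYP-D3(BJ)/def2-SVP in the gas phase. The blind forecast of 24.0 kcal/mol for the barrier in electronic energy above the separated molecules at ωB97M-V/def2-TZVP//B3LYP-D3(BJ)/def2-SVP in the gas phase lies 4.1 kcal/mol over the calculated value.

Does the kind of energy matter? The first correction brings a barrier of 21.0 kcal/mol in electronic energy with zero-point energy above the separated molecules at ωB97M-V/def2-TZVP//B3LYP-D3(BJ)/def2-SVP in the gas phase. Next comes a barrier of 20.5 kcal/mol in enthalpy above the separated molecules at ωB97M-V/def2-TZVP//B3LYP-D3(BJ)/def2-SVP in the gas phase. The question of free energy is answered by a barrier of 34.1 kcal/mol in free energy (harmonic, 1 atm) above the separated molecules at ωB97M-V/def2-TZVP//B3LYP-D3(BJ)/def2-SVP in the gas phase. What of the low modes? Their treatment leads to a barrier of 35.0 kcal/mol in free energy (low modes after Grimme, 1 atm) above the separated molecules at ωB97M-V/def2-TZVP//B3LYP-D3(BJ)/def2-SVP in the gas phase.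

The standard state for dissolved species is unit molar concentration of each species, where the gas convention fixes a pressure. On that footing the harmonic treatment returns a barrier of 32.2 kcal/mol in free energy (harmonic, 1 M) above the separated molecules at ωB97M-V/def2-TZVP//B3LYP-D3(BJ)/def2-SVP in the gas phase. The low-mode treatment returns a barrier of 33.1 kcal/mol in free energy (low modes after Grimme, 1 M) above the separated molecules at ωB97M-V/def2-TZVP//B3LYP-D3(BJ)/def2-SVP in the gas phase.

From where is the barrier counted? The partners can also be taken as a complex at the start of the path. Counted from there, the path shows a barrier of 26.4 kcal/mol in electronic energy above the complex of the two partners at ωB97M-V/def2-TZVP//B3LYP-D3(BJ)/def2-SVP in the gas phase. The low-mode treatment from the same start yields a barrier of 27.9 kcal/mol in free energy (low modes after Grimme, 1 atm) above the complex of the two partners at ωB97M-V/def2-TZVP//B3LYP-D3(BJ)/def2-SVP in the gas phase. How far apart do the two zeros lie? Counted from the complex of the two partners the barrier in electronic energy at B3LYP-D3(BJ)/def2-SVP in the gas phase is 10.2 kcal/mol higher than counted from the separated molecules. One caution: in a basis of this size each partner borrows the other's basis functions once the two are close, which lowers the complex and the transition state by a few kcal/mol against the separated molecules (basis-set superposition).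

Where does the step lead? The path ends with a reaction energy of -24.7 kcal/mol in electronic energy between the minima at the two ends of the path at ωB97M-V/def2-TZVP//B3LYP-D3(BJ)/def2-SVP in the gas phase. The geometry level shows a reaction energy of -17.5 kcal/mol in electronic energy between the minima at the two ends of the path at B3LYP-D3(BJ)/def2-SVP in the gas phase. The separate molecules show a reaction energy of -31.5 kcal/mol in electronic energy between the separate, relaxed molecules of the two sides at ωB97M-V/def2-TZVP//B3LYP-D3(BJ)/def2-SVP in the gas phase. The blind forecast of -22.0 kcal/mol for the reaction energy in electronic energy between the separate, relaxed molecules of the two sides at ωB97M-V/def2-TZVP//B3LYP-D3(BJ)/def2-SVP in the gas phase lies 9.5 kcal/mol over the calculated value.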